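Start with what sits on the reacting atoms in the drawing: `C[C:7]#[N+:3][O-:8].N#CC/[N:4]=[CH:1]/c1ccccc1>>C[C:7]1=[N:3][O:8][C@@H:1](c2ccccc2)[N:4]1CC#N`. The step drawn here, read from left to right, is a 1,3-dipolar cycloaddition of a nitrile oxide to an imine.

In the nitrile oxide, C7 carries a methyl group and is joined to N3 by a triple bond. N3 carries the formal plus charge and is joined by a single bond to O8, which carries the formal minus charge. N3 has no substituent of its own, and neither has O8. The imine has a carbon-nitrogen double bond between C1 and N4. C1 carries one hydrogen and a phenyl ring, attached directly. N4 carries a cyanomethyl group: a methylene carbon on N4 that bears the cyano group. The phenyl ring, the cyano group and the methyl group all stand outside the bond changes of the drawing.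

Now match the ends. The nitrile oxide offers the chain C7, N3, O8, with C7 and O8 at its two ends. The imine offers the pair C1 and N4. Reading the labels, C7 pairs with N4 and O8 pairs with C1. Two bonds form: C7-N4 joins the nitrile carbon to the imine nitrogen, and O8-C1 joins the oxygen to the imine carbon that bears the phenyl ring. In the same step N4-C1 drops to a single bond, and C7-N3, a triple bond on the left, is drawn as a double bond on the right.

New in the product is a five-membered ring of C7, N3, O8, C1 and N4, with no formal charges left on N3 or O8. N4 now bears the cyanomethyl group, C1 and C7, and C1 is a stereocentre, drawn with one configuration.

In this class two molecules meet at the saddle point; level, geometries and harmonic frequencies: B3LYP-D3(BJ)/def2-SVP; ideal gases, 298.15 K, 1 atm each; barriers count from the separated molecules. Added here are the changes in zero-point energy and thermal enthalpy and the entropy term, which is minus the temperature times the change in entropy. A correction of +13.2 kcal/mol leads from 5.4 kcal/mol in electronic energy to 18.6 kcal/mol in free energy. Two molecules become one unit at the saddle point, so free motion turns into vibration: the entropy term alone comes to +12.9 kcal/mol. Four in five of 57 counted reactions of the class show a correction from +11.7 kcal/mol to +14.5 kcal/mol, median +13.4 kcal/mol; here it lies inside that range. What to try on a further reaction of the class: add 13.4 kcal/mol, allow a margin of 1.7 kcal/mol; at least four cases in five stayed inside that. 5.4 kcal/mol plus 13.4 kcal/mol makes 18.8 kcal/mol; computed: 18.6 kcal/mol; the gap, 0.2 kcal/mol, lies inside the margin.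

How often such an estimate holds was counted on some computed cases of the class; for further cases it may hold less often.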